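What has to change in `C[C:4]#[N+:2][S-:9].CO[C:6]1=[CH:8]CCCC1=O>>CO[C@:6]12C(=O)CCC[C@H:8]1[S:9][N:2]=[C:4]2C`, and how high is the barrier to it?

Two bonds have to be made, C4-C6 and S9-C8. Of the bonds already there, C4-N2 drops to a double bond and C6-C8 drops to a single bond. No bond breaks outright.

Look at the partners one at a time. `C[C:4]#[N+:2][S-:9]` is a chain of four heavy atoms: a methyl group on C4, C4 triply bonded to N2, and N2 bonded to S9. As drawn, N2 carries a formal positive charge and S9 a formal negative one. The two ends open to new bonds are C4 and S9, with N2 between them.

`CO[C:6]1=[CH:8]CCCC1=O` is a six-membered ring ketone. C6 bears a methoxy group and stands next to the ketone carbon. C8 bears one hydrogen and is joined to C6 by the ring's double bond, and from C8 three methylene groups run round to the ketone carbon. So C4 meets the methoxy-bearing C6, and S9 meets the hydrogen-bearing C8.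

The product `CO[C@:6]12C(=O)CCC[C@H:8]1[S:9][N:2]=[C:4]2C` carries a new five-membered ring fused to the six-membered one. Going round it from S9, one passes N2, C4, C6 and C8 and comes back to S9. C6 now holds four groups: the methoxy oxygen, C4, C8 and the ketone carbon. C8 keeps its hydrogen and holds S9. The formal charges on N2 and S9 are gone as drawn. All of these changes belong to one step with one saddle point.

Each number in a solvent rests on single points at the gas-phase geometries, in electronic energy at B3LYP-D3(BJ)/def2-SVP, and is set against the gas phase; the barrier is counted from the complex of the two partners; up to 0.5 kcal/mol counts as about the same. The calculation gives this step a barrier of 19.8 kcal/mol in the gas phase. The ketone carbon and the methoxy group take no part in the list of changing bonds. With the conductor-like model, acetonitrile raises the barrier by 0.9 kcal/mol; toluene raises it by 0.4 kcal/mol: the second counts as about the same as in the gas phase. With SMD, acetonitrile raises the barrier by 1.6 kcal/mol; toluene raises it by 1.5 kcal/mol. S9 and N2 stay bonded in the product, and the methyl group stays on C4. The two continuum models part most for toluene: SMD gives a barrier 1.1 kcal/mol higher than the conductor-like model. Charges are IAO charges. The labelled atoms are, as drawn, C4, N2 and S9 of the chain and C6 and C8 of the ring; C4-C6 and S9-C8 form at them, C4-N2 drops to a double bond and C6-C8 drops to a single bond. Signs aside, the labelled atoms bear about as much charge at the transition state as at the reactant end of the path. Of every 100 steps computed alike whose labelled atoms bear about as much charge, signs aside, at the transition state, acetonitrile in the conductor-like model lowers the barrier in 51, leaves it about the same in 33 and raises it in 16: this step is one of the 16 with the higher barrier; in SMD acetonitrile raises this step's barrier.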